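Student: When someone quotes the barrier for this hydrogen transfer, which number do they mean?

Tutor: Begin with the bonds. In `[BH3-:4][NH3+:6].C1COC([CH:5]=[O:8])O1>>[BH2:4][NH2:6].C1COC([CH2:5][OH:8])O1` two bonds form, H4-C5 and H6-O8. Two bonds break, B4-H4 and H6-N6. C5-O8 drops to a single bond. The hydrogen on boron goes to the aldehyde carbon, the hydrogen on nitrogen goes to the aldehyde oxygen, and `O=CC1OCCO1` becomes the alcohol `OCC1OCCO1`. There is one saddle point, yet two things are open. Which kind of energy do we quote? From which starting point do we count?

A convention comes before any value: energies are given in electronic energy at ωB97M-V/def2-TZVP//B3LYP-D3(BJ)/def2-SVP in the gas phase, unless something else is named, and a barrier is counted from the separated molecules. For the bare electronic energy the calculation finds a barrier of -0.1 kcal/mol in electronic energy above the separated molecules at ωB97M-V/def2-TZVP//B3LYP-D3(BJ)/def2-SVP in the gas phase. With the vibrational ground level included we have a barrier of 0.2 kcal/mol in electronic energy with zero-point energy above the separated molecules at ωB97M-V/def2-TZVP//B3LYP-D3(BJ)/def2-SVP in the gas phase. The thermal step after that leads to a barrier of -1.1 kcal/mol in enthalpy above the separated molecules at ωB97M-V/def2-TZVP//B3LYP-D3(BJ)/def2-SVP in the gas phase. Then comes the free energy, where the computed value is a barrier of 12.4 kcal/mol in free energy (harmonic, 1 atm) above the separated molecules at ωB97M-V/def2-TZVP//B3LYP-D3(BJ)/def2-SVP in the gas phase.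

Soft vibrations can be handled in another way. In the treatment after Grimme the entropy of every vibration is placed between that of a harmonic oscillator and that of a free rotor, closer to the rotor the softer the vibration is, while zero-point energy and enthalpy stay harmonic. Handled so, the same saddle point has a barrier of 12.3 kcal/mol in free energy (low modes after Grimme, 1 atm) above the separated molecules at ωB97M-V/def2-TZVP//B3LYP-D3(BJ)/def2-SVP in the gas phase. Changing the standard state of the harmonic value yields a barrier of 10.5 kcal/mol in free energy (harmonic, 1 M) above the separated molecules at ωB97M-V/def2-TZVP//B3LYP-D3(BJ)/def2-SVP in the gas phase.

Now the starting point of the count. The two partners can meet in a complex on the way to the saddle point, and this complex is a zero of its own. Counted from there, the step shows a barrier of 11.3 kcal/mol in electronic energy above the complex of the two partners at ωB97M-V/def2-TZVP//B3LYP-D3(BJ)/def2-SVP in the gas phase. In free energy that zero gives a barrier of 11.8 kcal/mol in free energy (harmonic, 1 atm) above the complex of the two partners at ωB97M-V/def2-TZVP//B3LYP-D3(BJ)/def2-SVP in the gas phase. How far apart do the two zeros lie at the level of the geometry? There, counted from the complex of the two partners the barrier in electronic energy at B3LYP-D3(BJ)/def2-SVP in the gas phase is 15.1 kcal/mol higher than counted from the separated molecules. Keep basis-set superposition in mind: with a double-zeta basis, partners that sit close use each other's basis functions, so the complex and the saddle point both come out a few kcal/mol too low relative to the separated molecules.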